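Note to self: the forecaster could see the structures, the bonds that change, the level and the medium, and it saw no number of the calculation. So start where it started, with the step as drawn: `C/[C:7]([N:8]=[N+:4]=[N-:2])=[N:1]\c1cc(F)cc(F)c1>>C[c:7]1[n:8][n:4][n:2][n:1]1-c1cc(F)cc(F)c1`. The step drawn here, read from left to right, is an azide-tetrazole ring closure.

Reading the left side: C7 carries a methyl group, a double bond to N1 and a single bond to N8. N8 opens the azide chain, with N4 as the formally positive centre and N2 as the formally negative end. N1 carries the aryl ring with its two fluorines. The product `C[c:7]1[n:8][n:4][n:2][n:1]1-c1cc(F)cc(F)c1` has a five-membered ring of one carbon and four nitrogens. N1-N2 is the one bond that forms, while C7-N8, N1-C7 and N4-N2 appear on the list as changes of bond order, and N8-N4, as drawn, also goes from double to aromatic.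

The forecaster reasoned that the lone pair on N1 would attack the terminal nitrogen N2. The forecaster thought that N1 and N2 would already be oriented toward each other, so no costly isomerization should precede closure. The methyl group on C7 should help N1 slightly, and the fluorinated ring should hinder it somewhat. The main cost was expected to be the bending of the azide. The forecaster judged that this closure would be facile. The forecaster concluded that a strongly exothermic step should have an early transition state, with the forming N1-N2 bond still long. It guessed one figure for the barrier and one for that distance.

Now to the calculation, where energies are given in electronic energy at ωB97M-V/def2-TZVP//B3LYP-D3(BJ)/def2-SVP in the gas phase, unless something else is named, and a barrier is counted from the minimum at the reactant end of the path. Across the closure as a whole, the computed result is a reaction energy of -15.9 kcal/mol in electronic energy between the minima at the two ends of the path at ωB97M-V/def2-TZVP//B3LYP-D3(BJ)/def2-SVP in the gas phase.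

Does a continuum medium move the barrier? Going from the gas phase to a conductor-like polarizable continuum model of acetonitrile at B3LYP-D3(BJ)/def2-SVP, in electronic energy, moves the barrier, counted from the reactant at its lowest located minimum, by 0.5 kcal/mol, which counts as about the same. Going from the gas phase to the SMD (solvation model based on density) continuum model of acetonitrile at B3LYP-D3(BJ)/def2-SVP, in electronic energy, lowers the barrier, counted from the reactant at its lowest located minimum, by 1.3 kcal/mol. Going from the gas phase to a conductor-like polarizable continuum model of toluene at B3LYP-D3(BJ)/def2-SVP, in electronic energy, moves the barrier, counted from the reactant at its lowest located minimum, by 0.2 kcal/mol, which counts as about the same. Going from the gas phase to the SMD (solvation model based on density) continuum model of toluene at B3LYP-D3(BJ)/def2-SVP, in electronic energy, moves the barrier, counted from the reactant at its lowest located minimum, by 0.9 kcal/mol, which counts as about the same.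

How high is the climb itself? In the calculation, the barrier in electronic energy above the minimum at the reactant end of the path in the gas phase, always with the saddle point and the minima on both sides as optimised at B3LYP-D3(BJ)/def2-SVP, comes to 14.8 kcal/mol at B3LYP-D3(BJ)/def2-SVP, 13.5 kcal/mol at B3LYP/6-31G(d), 15.3 kcal/mol at B3LYP-D3(BJ)/def2-TZVP, 17.4 kcal/mol at M06-2X/6-311+G(d,p) and 15.7 kcal/mol at ωB97M-V/def2-TZVP. As to the height, the blind forecast of 17.0 kcal/mol for the barrier in electronic energy above the minimum at the reactant end of the path at ωB97M-V/def2-TZVP//B3LYP-D3(BJ)/def2-SVP in the gas phase was 1.3 kcal/mol too high, which counts as a hit.

Next, the shape of the path. The path runs in one stage. The saddle point carries a single imaginary frequency of 261i cm-1. Its optimised structure has N1-N2 measuring 2.15 Å at the transition state. The forecast of 2.05 Å for N1-N2 was 0.10 Å too short, which counts as a hit. At the other end of the path stands N1-N2 measuring 1.36 Å at the product end of the path.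

Then the electrons, and for those the bond orders are of Wiberg's kind, in the IAO basis and the charges are IAO charges, at B3LYP-D3(BJ)/def2-SVP. The attacking nitrogen goes from -0.32 e on N1 at the reactant end of the path to -0.24 e on N1 at the transition state. The azide terminus goes from -0.11 e on N2 at the reactant end of the path to -0.06 e on N2 at the transition state.

Now the bonds on the list. The computed saddle point has N1-N2 with a bond order of 0.34, and N1-N2 has made 26% of its change in bond order. The chain around it shows C7-N8 with a bond order of 1.16, N1-C7 with a bond order of 1.66 and N4-N2 with a bond order of 2.21. That leaves the position of the saddle point along the path: the blind forecast that the transition state would be early holds: the transition state is early.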